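`COC[C@@H:7]1[C:4](=O)[C:3](OC)=[C:8]1OC`

What barrier, what C4-C7 distance at the transition state and what position along the path belong to the step `COC[C@@H:7]1[C:4](=O)[C:3](OC)=[C:8]1OC>>COC/[CH:7]=[C:8](/OC)[C:3](OC)=[C:4]=O`?

The first thing the forecaster thought was that the two methoxy groups should make this opening easier than that of a bare cyclobutenone. The drawing shows what those groups sit on. The reactant holds a four-membered ring of C3, C4, C7 and C8. C4 carries the carbonyl oxygen, and C7 carries one hydrogen and a methoxymethyl group. C3 and C8 share the ring double bond, and each of them bears a methoxy group. In the product the ring is gone and the four carbons form an open chain running from C7 through C8 and C3 to C4. C4-C7 breaks, C7-C8 rises to a double bond, C3-C8 drops to a single bond, and C4-C3 rises to a double bond, with C4 still holding its oxygen. Each substituent stays on the carbon that carried it in the ring.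

As drawn, from left to right, this step is an electrocyclic ring opening of a cyclobutenone to a vinylketene.

The forecaster reasoned that the methoxy group on C3 could donate into the developing cumulene. It reasoned that the methoxy group on C8 should stabilize the forming enol-ether double bond. The forecaster argued that both groups should push electron density toward the breaking bond and lower the cost of twisting C7. The forecaster reasoned that the intrinsic stiffness of a cyclobutenone opening should be set against the relief of the ring and these two donors. For the saddle point, the breaking bond was expected to be stretched beyond a single bond and still short of cleaved. The forecaster pictured the terminal carbon as having rotated only partway, with overlap to the ring pi system still developing. It concluded that the bond would be partly broken and the pi system partly reorganized, with the transition state in the central region of the path.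

Now the answer from the calculation, beginning with the shape of the path. The path runs in one stage, and the saddle point on it carries a single imaginary frequency of 309i cm-1.

The height of that saddle point is the next item. Energies are given in free energy (harmonic, 1 atm) at ωB97M-V/def2-TZVP//B3LYP-D3(BJ)/def2-SVP in the gas phase, unless something else is named, and a barrier is counted from the minimum at the reactant end of the path. For this opening the calculation gives a barrier of 29.3 kcal/mol in free energy (harmonic, 1 atm) above the minimum at the reactant end of the path at ωB97M-V/def2-TZVP//B3LYP-D3(BJ)/def2-SVP in the gas phase. The blind forecast of 27.0 kcal/mol for the barrier in free energy (harmonic, 1 atm) above the minimum at the reactant end of the path at ωB97M-V/def2-TZVP//B3LYP-D3(BJ)/def2-SVP in the gas phase was 2.3 kcal/mol too low. Next comes a reaction energy of 17.1 kcal/mol in free energy (harmonic, 1 atm) between the minima at the two ends of the path at ωB97M-V/def2-TZVP//B3LYP-D3(BJ)/def2-SVP in the gas phase.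

The geometry answers the second part of the question. The optimised structures have C4-C7 at 1.57 Å at the reactant end of the path and C4-C7 at 2.28 Å at the transition state. The forecast of 2.10 Å for C4-C7 was 0.18 Å too short.

The third part needs the electronic description of the same structures. The bond orders are of Wiberg's kind, in the IAO basis and the charges are IAO charges, at B3LYP-D3(BJ)/def2-SVP. The calculation assigns a charge of 0.33 e on C4 at the reactant end of the path and a charge of 0.35 e on C4 at the transition state. The partner atom across the breaking bond carries a charge of -0.17 e on C7 at the reactant end of the path and a charge of -0.25 e on C7 at the transition state.

All four bonds of the step can now be read at the saddle point. There the calculation has C4-C7 with a bond order of 0.31 and C4-C3 with a bond order of 1.37. Beside them stand C8-C7 with a bond order of 1.34 and C3-C8 with a bond order of 1.21. C4-C7 stands at 69% of its change in bond order. The blind forecast that the transition state would be central does not hold: the transition state is late.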